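`C[C:7](=[O:6])[N-:5][N+:1]#[C:2]c1ccoc1`

Which bonds have to be made and broken, and what becomes of C2-O6, N5-C7, C2-N1 and C7-O6, as you cross `C[C:7](=[O:6])[N-:5][N+:1]#[C:2]c1ccoc1>>C[c:7]1[o:6][c:2](-c2ccoc2)[n:1][n:5]1`? The step drawn here, read from left to right, is a ring closure of an N-acyl nitrile imine to a 1,3,4-oxadiazole.

Start at the left end of the reactant, `C[C:7](=[O:6])[N-:5][N+:1]#[C:2]c1ccoc1`. A methyl group sits on C7, and C7 is the carbon of an acetyl group: it carries a double bond to O6 and a single bond to N5. What does N5 hold? It carries a formal negative charge, it has no hydrogen, and its other neighbour is N1. N1 carries the formal positive charge and is joined to C2 by a triple bond. What sits on C2? A furan ring, bonded through one of its ring carbons, and that carbon is not a neighbour of the furan oxygen. Read along the chain and you meet O6, C7, N5, N1 and C2 in that order, with O6 at one end and C2 at the other.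

Now take the changes one at a time. C2-O6 is the one new bond: the two ends of the chain join, and a ring closes. How many bonds break outright? None: the three other bonds on your list stay in place and change their order. C7-O6 drops to a single bond. N5-C7 rises to a double bond. C2-N1, a triple bond on the left, stands as a double bond of the ring on the right.

What do you have at the end? The product, `C[c:7]1[n:5][n:1][c:2](-c2ccoc2)[o:6]1`, is a neutral molecule, with the formal charges on N5 and N1 gone. It holds a five-membered ring. Walk around that ring and you pass O6, C2, N1, N5 and C7, and then you are back at O6. The methyl group is still on C7, and the furan ring is still on C2, now as a substituent of the new ring.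

At B3LYP-D3(BJ)/def2-SVP in the gas phase: electronic energies, counted from the minimum at the reactant end of the path; a bond's progress is the share made of its change in Wiberg bond order between the path's two ends. This step's barrier is 6.3 kcal/mol and its reaction energy -33.4 kcal/mol. The saddle point in numbers: C2-O6 2.33 Å (bond order 0.20). There the forming bond has come 15% of its way; in its class, 97 steps computed alike, the median is 16% and eight of ten lie between 15% and 17%: this step lies at the lower edge of that span, within a point of its end. Halved at the median of their reaction energies, -31.8 kcal/mol, these steps show a median of 16% at the saddle points of the more downhill half and of 16% in the other half: within a point of each other: in this class the two halves do not part; this step is of the more downhill half. Beside two other classes computed alike, from the most downhill on, each with its median reaction energy and the median of how far the bonds have come at its saddle points: a 1,3-dipolar cycloaddition of a nitrile ylide to an alkene, 168 steps: -61.8 kcal/mol, 23%; this step's class, 97 steps: -31.8 kcal/mol, 16%; a loss of carbon dioxide from a 1,3,4-oxadiazol-2(3H)-one to a nitrile imine, 89 steps: +38.3 kcal/mol, 70%. In this step's class the bonds have come within one point of the class's median in eight of ten or more of the steps: so much to allow for on a next step of the class. With the geometries unchanged, a better level, ωB97M-V/def2-TZVP, gives this step a reaction energy of -42.6 kcal/mol. At ωB97M-V/def2-TZVP the median reaction energy for this step's class would be about -41 kcal/mol in place of -31.8 kcal/mol. At ωB97M-V/def2-TZVP the median reaction energy for the 1,3-dipolar cycloaddition of a nitrile ylide to an alkene would be about -70 kcal/mol in place of -61.8 kcal/mol.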